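Bonds to make and break in `CO[C:1](/[CH:9]=[N:3]/C)=[CH:5]/[O:8][C:2](C)=O>>CO/[C:1](=[CH:9]/[N:3](C)[C:2](C)=O)[CH:5]=[O:8]`: N3-C2 forms and O8-C2 breaks, which carries the acetyl group, with C2 as its carbonyl carbon, from oxygen to nitrogen. The starting material is one open-chain molecule built on the three carbons C5, C1 and C9. At one end, C5 carries a hydrogen and O8, and O8 holds the acetyl group, making this an enol ester. C5 is joined by a double bond to the middle carbon C1, which carries a methoxy group. At the other end, C9 carries a hydrogen and is joined by a double bond to N3, an imine nitrogen with a methyl group on it. C2 carries a methyl group and its own carbonyl oxygen. As the acetyl group crosses, the double bonds shift along the chain: C5-O8 rises to a double bond, C1-C5 drops to a single bond, C9-C1 rises to a double bond and N3-C9 drops to a single bond. In the product, C5 is an aldehyde carbon and N3 is an amide nitrogen bearing the acetyl and methyl groups.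

As drawn, this reaction is a 1,5-shift of an acyl group from oxygen to nitrogen; a card (the numbers of one class's reactions, counted together) of that class is counted over 36 such reactions that we have computed ourselves; these reactions all start from a 3-(methylimino)prop-1-enyl carboxylate, carbonate, carbamate or thiocarbonate, a 3-(methylimino)prop-1-enyl acetate with a group at position 2, a 3-iminoprop-1-enyl acetate with a carbon group other than methyl on nitrogen, or a 3-(methylimino)prop-1-enyl carboxylate with methyl at position 1 (the carbon that bears oxygen) and a carbon group at position 3 (the imine carbon). At ωB97M-V/def2-TZVP//B3LYP-D3(BJ)/def2-SVP in the gas phase, all energies are electronic; a barrier counts from the minimum at the reactant end of the path. On the card the middle eight tenths of the barriers run from 7.3 kcal/mol to 15.5 kcal/mol, around a median of 10.2 kcal/mol. On its own members, one left out at a time, the card's estimate errs by 2.1 kcal/mol on the mean and stays within two kcal/mol for 58% of them. For this reaction the estimate, the median of the other members, is 10.1 kcal/mol. Calculated, this reaction's barrier is 16.0 kcal/mol. This reaction's barrier falls over the upper end of the span of eight of ten of the card's barriers. At 5.9 kcal/mol too low, the estimate's miss is larger than the card's mean error of 2.1 kcal/mol. At the saddle point, in eight of ten of the card's reactions N3-C2 measures between 1.83 Å and 1.88 Å; the card's estimate is 1.84 Å, the calculated length 1.76 Å; in eight of ten of the card's reactions O8-C2 measures between 1.50 Å and 1.60 Å; the card's estimate is 1.54 Å, the calculated length 1.58 Å.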